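The bonds to be made and broken stand in `CO[C@H:2]1[C:6](=O)[CH:9]=[C:5]1c1ccc(Cl)cc1>>CO/[CH:2]=[C:5](\c1ccc(Cl)cc1)[CH:9]=[C:6]=O`. Set side by side, the two structures differ in one link between atoms: C6-C2 breaks. No new link between atoms appears on the right. The remaining changes are in bond order: C6-C9 rises to a double bond, C5-C2 rises to a double bond, and C9-C5 drops to a single bond.

What is the reactant? It is a cyclobutenone, a four-membered ring of carbons. C6 is the carbonyl carbon, and its neighbours in the ring are C2 and C9. C9 bears one hydrogen and is double-bonded to C5. C5 bears the para-chlorophenyl group and is bonded to C2. C2 bears the methoxy group and one hydrogen, and it is the stereocentre of the drawn molecule.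

What stands on the right? An open chain runs through C2, C5, C9 and C6, with the oxygen at its end. C2 and C6, joined on the left, are the two ends of this carbon chain. C6 carries two double bonds, one to C9 and one to oxygen. The product is a vinylketene. C2 is an alkene carbon with its methoxy group, which gives an enol ether at that end of the chain.

Which parts stay untouched as drawn? The methoxy group stays on C2, the aryl ring stays on C5, and the chlorine stays on the aryl ring. The hydrogens on C2 and C9 stay where they are, and the oxygen stays on C6. Nothing enters from outside and nothing leaves. The step is the isomerisation of one molecule.

How high is the saddle point between these two minima? No structure was relaxed in a solvent: each number there rests on single points at the gas-phase geometries and is set against the gas phase; energies are electronic, at B3LYP-D3(BJ)/def2-SVP, the barrier counted from the minimum at the reactant end of the path; 0.5 kcal/mol or less counts as about the same. The calculation finds a barrier of 21.9 kcal/mol in the gas phase for this ring opening. For acetonitrile, the conductor-like model raises the barrier by 1.0 kcal/mol; SMD raises it by 1.3 kcal/mol. For toluene, the conductor-like model raises the barrier by 0.6 kcal/mol; SMD raises it by 0.9 kcal/mol. Between the two solvents in the conductor-like model the barrier differs by 0.4 kcal/mol, which counts as about the same.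

Charges are IAO charges. The labelled atoms are C2, C5, C6 and C9, the ring carbons of the reactant as drawn, and the bonds that change at them are C6-C2, C6-C9, C5-C2 and C9-C5. Signs aside, the labelled atoms bear about as much charge at the transition state as at the reactant end of the path. Of every 100 steps computed alike whose labelled atoms bear about as much charge, signs aside, at the transition state, acetonitrile in the conductor-like model lowers the barrier in 51, leaves it about the same in 33 and raises it in 16: this step is one of the 16 with the higher barrier; in SMD acetonitrile raises this step's barrier.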